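On seeing `FC[C:2]#[CH:7].C[BH:5]C>>C[B:5](C)/[CH:7]=[CH:2]/CF`, the forecaster thought of the alkyne as a partner that would hand electrons to an empty orbital on boron. As drawn, from left to right, this step is a hydroboration of an alkyne by a free monomeric borane, boron and hydrogen adding to one side over four centres. Partner A is `[CH:7]#[C:2]CF`, which bears C2 and C7, and partner B is `C[BH:5]C`, which bears B5 and H5. The drawing settles what has to change. Two bonds form, C7-B5 and C2-H5, and one breaks, B5-H5. C7 is the terminal carbon of the triple bond, C2 carries the fluoromethyl group, and boron keeps its two methyl groups throughout. The triple bond between C7 and C2 ends as a double bond in the product.

What the drawing leaves open is the cost of all this and the shape of the saddle point. The forecaster reasoned that the fluoromethyl group would pull electron density out of the triple bond. It reasoned that this would weaken the flow of electrons to boron. It thought that the two methyl groups on boron would make boron a less eager electrophile. The forecaster concluded that both effects should lift the barrier above that of the parent borane. It guessed a figure for the climb from the complex of the two partners. The forecaster expected the carbon-boron bond to form ahead of the hydride transfer. It pictured the boron-carbon contact as already developed at the saddle point and guessed a length for C7-B5 close to the product value. It pictured B5-H5 as stretched from its normal value and guessed a length for that bond as well. The forecaster concluded that the saddle point would be central on the path.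

The calculation can now be asked, one thing at a time. Is there a single saddle point between the two ends? The path runs in one stage, and the saddle point has a single imaginary frequency of 257i cm-1. What moves in that mode? C2-H5 makes up 78% of the stretching of the three forming and breaking bonds in the imaginary mode, and C7-B5 makes up 21% of the stretching of the three forming and breaking bonds in the imaginary mode. For the bond that breaks, B5-H5 makes up 1% of the stretching of the three forming and breaking bonds in the imaginary mode.

Which distances belong to this geometry? Take the carbon-boron contact: the optimised structure has C7-B5 measuring 1.81 Å at the transition state. The forecast of 1.70 Å for C7-B5 is 0.11 Å shorter than the calculated value and counts as a hit. The product end supplies the yardstick, with C7-B5 measuring 1.56 Å at the product end of the path. Next comes the bond that has to break. The reactant end has B5-H5 measuring 1.22 Å at the reactant end of the path, and the saddle point has B5-H5 measuring 1.24 Å at the transition state. The forecast of 1.34 Å for B5-H5 is 0.10 Å longer than the calculated value and counts as a hit. For the hydrogen's new carbon the calculation has C2-H5 measuring 1.92 Å, and then C2-H5 measuring 1.10 Å at the product end of the path.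

Energies come next, and a sceptic wants the terms fixed beforehand: the level is M06-2X/def2-TZVP//B3LYP-D3(BJ)/def2-SVP in the gas phase and the energies are given in electronic energy, unless something else is named; a barrier is counted from the complex of the two partners. How high is the climb to this geometry? The calculation arrives at a barrier in electronic energy above the complex of the two partners at M06-2X/def2-TZVP//B3LYP-D3(BJ)/def2-SVP in the gas phase that comes to 6.7 kcal/mol. The blind forecast of 11.0 kcal/mol for the barrier in electronic energy above the complex of the two partners at M06-2X/def2-TZVP//B3LYP-D3(BJ)/def2-SVP in the gas phase lies 4.3 kcal/mol over the calculated value. And where does the step end, once the saddle point is passed? Next comes a reaction energy in electronic energy between the minima at the two ends of the path at M06-2X/def2-TZVP//B3LYP-D3(BJ)/def2-SVP in the gas phase that comes to -47.2 kcal/mol.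

A barrier alone says nothing about who pays for it. What does each partner pay to take up its transition-state shape? The electronic distortion energy of partner A at B3LYP-D3(BJ)/def2-SVP in the gas phase, 4.9 kcal/mol, is smaller than that of partner B, 17.4 kcal/mol. What do the two distorted partners get back from each other? The answer is an electronic interaction energy of -21.7 kcal/mol between the two distorted partners at the transition state at B3LYP-D3(BJ)/def2-SVP in the gas phase.

Which pair of frontier orbitals stands closer? The gap from the HOMO of partner B to the LUMO of partner A at B3LYP-D3(BJ)/def2-SVP, 8.5 eV, is larger than the gap from the HOMO of partner A to the LUMO of partner B at B3LYP-D3(BJ)/def2-SVP, 7.1 eV. Does charge move between the partners by the saddle point? The terms for that question come here: the charges are IAO charges and the bond orders are of Wiberg's kind, in the IAO basis, at B3LYP-D3(BJ)/def2-SVP. Partner A has given up 0.23 e of charge at the transition state, and partner B has taken up 0.23 e of charge at the transition state. On the boron atom the calculation has 0.22 e on B5 at the reactant end of the path, and then 0.03 e on B5 at the transition state.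

How far has each bond come at the saddle point? The new carbon-boron bond carries a bond order of 0.50 for C7-B5, and the new carbon-hydrogen bond carries a bond order of 0.09 for C2-H5. The old boron-hydrogen bond carries a bond order of 0.79 for B5-H5, and the bond between the alkyne carbons carries a bond order of 2.35 for C7-C2. Measured against the whole path, C7-B5 stands at 46% of its change in bond order. The bond that breaks has its own figure: B5-H5 stands at 18% of its change in bond order. For the hydrogen's new carbon, C2-H5 stands at 9% of its change in bond order. On average the three forming and breaking bonds stand at 24% of their change in bond order, and the calculation adds a synchronicity of 0.55 at the transition state. As to the place of the saddle point on the path, the blind forecast that the transition state would be central does not hold: the saddle point is early.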